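`[CH:2]#[N+:6][O-:5].N#CC[N:9]=[CH2:3]`

Two bonds have to be made, C2-N9 and O5-C3, and none has to be broken outright, in the reaction `[CH:2]#[N+:6][O-:5].N#CC[N:9]=[CH2:3]>>N#CC[N:9]1[CH:2]=[N:6][O:5][CH2:3]1`. The step drawn here, read from left to right, is a 1,3-dipolar cycloaddition of a nitrile oxide to an imine. The nitrile oxide `[CH:2]#[N+:6][O-:5]` is a chain of three heavy atoms, C2, N6 and O5, with N6 in the middle. C2 bears one hydrogen, the sole substituent on this molecule, and is joined to N6 by a triple bond. O5 is joined to N6 by a single bond, and as drawn N6 carries a formal positive charge and O5 a formal negative charge. The imine `[CH2:3]=[N:9]CC#N` has a double bond between N9 and C3. C3 is a methylene end with two hydrogens. N9 bears a cyanomethyl group, a methylene unit that links N9 to a cyano group. None of the bonds of that group is among those that change. Each molecule offers two reacting atoms: C2 and O5 in the nitrile oxide, N9 and C3 in the imine. The carbon C2 bonds to the nitrogen N9, and the oxygen O5 bonds to the carbon C3. As the new bonds form, C2-N6 drops to a double bond and N9-C3 drops to a single bond. The product `N#CC[N:9]1[CH:2]=[N:6][O:5][CH2:3]1` contains a new five-membered ring and carries no formal charges. In that ring C2 keeps its hydrogen, C3 keeps its two hydrogens, and N9 holds three single bonds, with the cyanomethyl group as its substituent outside the ring. B3LYP-D3(BJ)/def2-SVP for energies, geometries and harmonic frequencies alike, ideal gases at 298.15 K and 1 atm each; in this class two molecules meet at the saddle point, and barriers count from the separated molecules. A Gibbs free energy of activation adds to the electronic barrier the changes in zero-point energy, thermal enthalpy and, times minus the temperature, entropy. A correction of +12.3 kcal/mol leads from 8.4 kcal/mol in electronic energy to 20.7 kcal/mol in free energy. The entropy term alone comes to +11.8 kcal/mol: at the saddle point two molecules move as one unit, and free motion has turned into vibration. 57 reactions of the class are counted: their median correction is +13.4 kcal/mol, and four of five run from +11.7 kcal/mol to +14.5 kcal/mol; here it lies inside that range. For a further reaction of the class: its electronic barrier plus 13.4 kcal/mol, margin 1.7 kcal/mol: enough in at least four of five counted reactions. This reaction's own sum, 21.8 kcal/mol, misses the computed 20.7 kcal/mol by 1.1 kcal/mol: inside the margin.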